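`C/[C:9](=N/[C:7](C)=[CH:2]/C)[O:8]N`

Which bonds have to be made and broken among C9, C7, C2 and O8 in `C/[C:9](=N/[C:7](C)=[CH:2]/C)[O:8]N>>C[C:9]1=N[C:7]1(C)[CH:2](C)[O:8]N`?

The steps classed with this one are steps that start from one molecule, taken from a public data set and computed anew; they share one pattern of bonds with it: a carbon-carbon bond forms, a carbon-oxygen bond forms, a carbon-oxygen bond breaks and a carbon-carbon double bond becomes a single bond. For the class it counts which bonds change and which of them share an atom, nothing else in the molecule; no member has more than 10 non-hydrogen atoms.

What stands at these atoms in the reactant? The molecule is an open chain that runs from C2 through C7, a nitrogen, C9 and O8 to a terminal amino group. C2 carries one hydrogen and a methyl group and is double-bonded to C7. C7 carries a methyl group and a single bond to the nitrogen, which is double-bonded to C9. C9 carries a methyl group and O8, and O8 carries the amino group.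

Which changes lead from there to the product? C9-C7 forms and C2-O8 forms. C9-O8 breaks, and C7-C2 drops to a single bond.

What do the reacting atoms make at the saddle point? There C9, C7, C2 and O8 form a ring of four atoms.

What is new in the product? It has a three-membered ring of C9, C7 and the nitrogen, with a carbon-nitrogen double bond at C9. C7 now bears a methyl group and C2 beside its two ring bonds, and C2 now bears one hydrogen, a methyl group and O8.

On geometries from B3LYP-D3(BJ)/def2-SVP throughout: electronic energies in the gas phase, with barriers from the minimum at the reactant end of the path. From B3LYP/def2-SVP to B3LYP-D3(BJ)/def2-SVP this step's barrier goes from 83.6 kcal/mol to 82.4 kcal/mol: by -1.2 kcal/mol. The class's own record, 125 steps computed alike: a median move of -0.6 kcal/mol, eight of ten from -1.5 kcal/mol to +0.1 kcal/mol: this step lies inside that span. Here the allowance outweighs the class's median move, -0.6 kcal/mol; the barrier at B3LYP-D3(BJ)/def2-SVP of a next step computed alike is estimated by its barrier at B3LYP/def2-SVP with the class's median added, give or take 0.9 kcal/mol: the sum lay that near in eight of ten or more of the steps counted. Taken as it is, this step's barrier at B3LYP/def2-SVP misses the one at B3LYP-D3(BJ)/def2-SVP by 1.2 kcal/mol; the class's median added gives a sum of 83.0 kcal/mol, 0.6 kcal/mol away: within the allowance. This step is one of the 125 steps counted.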